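`Cc1ccc(/[N:6]=[CH:8]/[C:5](C)=[N+:7]=[N-:2])cc1`

We start with what sits on the reacting atoms. N6 carries an aryl ring with a para methyl group, and it is double-bonded to C8, which carries one hydrogen. C5 sits next to C8 and bears a methyl group. C5 also begins the diazo unit, with a formal plus on N7 and a formal minus on the terminal N2. On the board the step looks like this: `Cc1ccc(/[N:6]=[CH:8]/[C:5](C)=[N+:7]=[N-:2])cc1>>Cc1ccc(-[n:6]2[cH:8][c:5](C)[n:7][n:2]2)cc1`. As drawn, from left to right, this step is a ring closure of an alpha-diazoimine to a 1,2,3-triazole. The product is a five-membered ring of three nitrogens and two carbons, with the aryl ring on a ring nitrogen. N6-N2 forms, and that new bond closes the ring.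

The forecaster reasoned that the lone pair of N6 would bond to N2. The forecaster pictured an early transition state and expected a barrier to match. The forecaster reasoned that the triazole should gain aromatic stabilization and that the weak diazo linkage should vanish; the step should therefore run downhill.

How high is the climb, then? One convention before we write any number: unless something else is named, an energy here is an electronic energy at ωB97M-V/def2-TZVP on geometries from B3LYP-D3(BJ)/def2-SVP in the gas phase, and a barrier is counted from the minimum at the reactant end of the path. The calculation gives an 8.8 kcal/mol barrier in electronic energy above the minimum at the reactant end of the path at ωB97M-V/def2-TZVP//B3LYP-D3(BJ)/def2-SVP in the gas phase. The blind forecast of 13.0 kcal/mol for the barrier in electronic energy above the minimum at the reactant end of the path at ωB97M-V/def2-TZVP//B3LYP-D3(BJ)/def2-SVP in the gas phase came out 4.2 kcal/mol too high.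

Now we walk through the kinds of energy on this same saddle point. The first stop brings us to an 8.5 kcal/mol barrier in electronic energy with zero-point energy above the minimum at the reactant end of the path at ωB97M-V/def2-TZVP//B3LYP-D3(BJ)/def2-SVP in the gas phase. The board then carries a 7.9 kcal/mol barrier in enthalpy above the minimum at the reactant end of the path at ωB97M-V/def2-TZVP//B3LYP-D3(BJ)/def2-SVP in the gas phase. Now we turn to free energy with harmonic vibrations. We write an 8.3 kcal/mol barrier in free energy (harmonic, 1 atm) above the minimum at the reactant end of the path at ωB97M-V/def2-TZVP//B3LYP-D3(BJ)/def2-SVP in the gas phase. The standard state is the next thing to change. With that change we have an 8.3 kcal/mol barrier in free energy (harmonic, 1 M) above the minimum at the reactant end of the path at ωB97M-V/def2-TZVP//B3LYP-D3(BJ)/def2-SVP in the gas phase.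

The treatment of low modes after Grimme gives each vibration an entropy between that of a harmonic oscillator and that of a free rotor, the softer the vibration the closer to the rotor, while zero-point energy and enthalpy stay harmonic. We note an 8.7 kcal/mol barrier in free energy (low modes after Grimme, 1 atm) above the minimum at the reactant end of the path at ωB97M-V/def2-TZVP//B3LYP-D3(BJ)/def2-SVP in the gas phase. Beside it stands an 8.7 kcal/mol barrier in free energy (low modes after Grimme, 1 M) above the minimum at the reactant end of the path at ωB97M-V/def2-TZVP//B3LYP-D3(BJ)/def2-SVP in the gas phase.

Last, we ask where the step leads. The path ends with a reaction energy in electronic energy between the minima at the two ends of the path at ωB97M-V/def2-TZVP//B3LYP-D3(BJ)/def2-SVP in the gas phase that comes to -26.7 kcal/mol. The blind forecast of -30.0 kcal/mol for the reaction energy in electronic energy between the minima at the two ends of the path at ωB97M-V/def2-TZVP//B3LYP-D3(BJ)/def2-SVP in the gas phase came out 3.3 kcal/mol too low. The same two minima also come with a reaction energy in electronic energy between the minima at the two ends of the path at B3LYP-D3(BJ)/def2-SVP in the gas phase that comes to -21.5 kcal/mol.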